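Let us start with what is drawn. The reactant is `C[C:8](=O)[O:5][C:9](O)=[C:1]=O`. C8 is the carbonyl carbon of an acetyl group: it carries a methyl group and its own carbonyl oxygen, and it is tied through the ester oxygen O5 to C9. C9 bears a hydroxy group and is double-bonded to C1, and C1 is in turn double-bonded to a terminal oxygen, so we have two cumulated double bonds running from C9 through C1. The product is `C[C:8](=O)[C:1](=O)[C:9](O)=[O:5]`, three carbonyl carbons in a row, ending in a carboxylic acid.

Now the bookkeeping. C8-C1 forms, and C8-O5 breaks. C9-O5 rises to a double bond and C9-C1 drops to a single bond. The acetyl group moves from oxygen to carbon across C9, and the four reacting atoms C8, O5, C9 and C1 make up a ring of four atoms at the transition state.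

What would one say from the structures alone? The forecaster reasoned that an energy-rich cumulated system and an acyl-oxygen bond are traded for a carbon-carbon bond and an ordinary acid carbonyl. It reasoned that such a trade should release much energy, so the transition state was expected to look like the reactant. The forecaster pictured the electrons moving round a closed loop through all four changing bonds, so that making and breaking at C8 should go hand in hand in a single event with no intermediate. On the height, the forecaster argued that lone pairs on the oxygens could take part and keep the cost down, but that a four-centre arrangement would still be costly.

Now we walk the path. Two conventions before any number: energies are given in electronic energy at B3LYP-D3(BJ)/def2-SVP in the gas phase, unless something else is named, and a barrier is counted from the minimum at the reactant end of the path; and bond orders are Wiberg bond orders in the IAO basis.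

We look at C8 at the start of the stretch, at its distances to its old partner and to its new one: at 1% of the stretch of the path in which the bonds change the electronic energy at B3LYP-D3(BJ)/def2-SVP in the gas phase is 10.6 kcal/mol above the minimum at the reactant end of the path, with C8-C1 at 2.57 Å (bond order 0.02), C8-O5 at 1.41 Å (0.90).

Where does the top lie? The transition state comes at 39% of the stretch of the path in which the bonds change. On its position, the blind forecast that the transition state would be early holds: judged by how far the bond changes have come, the transition state is early. The climb to it comes out as a 25.7 kcal/mol barrier in electronic energy above the minimum at the reactant end of the path at B3LYP-D3(BJ)/def2-SVP in the gas phase. A single-point energy on the same geometries gives a 29.2 kcal/mol barrier in electronic energy above the minimum at the reactant end of the path at ωB97M-V/def2-TZVP//B3LYP-D3(BJ)/def2-SVP in the gas phase. For the height, the blind forecast of 30.0 kcal/mol for the barrier in electronic energy above the minimum at the reactant end of the path at B3LYP-D3(BJ)/def2-SVP in the gas phase came out 4.3 kcal/mol too high.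

Next we ask how the two bonds at C8 share the work. C8-O5 reaches half of its change at 44% of the stretch of the path in which the bonds change, and C8-C1 reaches half of its change at 48% of that stretch. As to the sequence: the blind forecast that the two bonds would change together along the path holds: along the path C8-O5 and C8-C1 change together. The forecast that the path would run in one stage holds: the path runs in one stage.

Finally we look beyond the top, at where C8 now stands between O5 and C1: at 73% of the stretch of the path in which the bonds change the electronic energy at B3LYP-D3(BJ)/def2-SVP in the gas phase is 2.3 kcal/mol below the minimum at the reactant end of the path, with C8-C1 at 1.76 Å (bond order 0.73), C8-O5 at 2.06 Å (0.12).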